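`O=Cc1cccc([C:6]#[N+:9][S-:4])c1.CO[CH:8]=[CH2:1]>>CO[C@H:8]1[C:6](c2cccc(C=O)c2)=[N:9][S:4][CH2:1]1`

`O=C(c1cccc([C:6]#[N+:9][S-:4])c1)C(F)(F)F.CO[CH:8]=[CH2:1]>>CO[C@H:8]1[C:6](c2cccc(C(=O)C(F)(F)F)c2)=[N:9][S:4][CH2:1]1`

As drawn, from left to right, either reaction is a 1,3-dipolar cycloaddition of a nitrile sulfide to an alkene.

Both reactions share the alkene partner, methyl vinyl ether, and the same reacting atoms. This alkene carries a methoxy group on C8, and C1 is its terminal methylene carbon. The dipole in each member is a benzene ring bearing the chain C6, N9, S4: C6 is joined to the ring and tied by a triple bond to N9, which has a formal positive charge, and S4, bonded to N9, has a formal negative charge. In the formyl member and the trifluoroacetyl member alike, two bonds form, C6-C8 and S4-C1. C8-C1 drops to a single bond, and C6-N9, drawn triple in the reactant, stands as a double bond in the product. The formyl member carries a formyl group on the benzene ring, and the trifluoroacetyl member carries a trifluoroacetyl group at the same ring position. This group stands on no reacting atom and on no atom next to one: two ring bonds separate its ring carbon from the ring carbon that holds C6. Each product contains a five-membered ring of one sulfur, one nitrogen and three carbons. This ring runs C6, N9, S4, C1, C8, with the methoxy group on C8 and the substituted benzene ring on C6.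

Electronic energy and the gas phase hold for every barrier here; no structure is optimised anew for either level: the geometries are those of B3LYP-D3(BJ)/def2-SVP; no lower barrier is named where the two lie within 1.0 kcal/mol; the zero of both barriers is the separated molecules. The formyl member's barrier stands at 7.4 kcal/mol and the trifluoroacetyl member's at 6.3 kcal/mol at B3LYP-D3(BJ)/def2-SVP; between the two lies a gap of 1.1 kcal/mol, the trifluoroacetyl member being the lower. At ωB97M-V/def2-TZVP one finds a barrier of 12.5 kcal/mol for the formyl member and of 11.5 kcal/mol for the trifluoroacetyl member; with 1.0 kcal/mol between the two, the barriers are too close to call. With the change of level the formyl member's barrier moves by +5.1 kcal/mol and the trifluoroacetyl member's by +5.2 kcal/mol; with its sign, as the trifluoroacetyl member's barrier less the formyl member's, the gap reads -1.1 kcal/mol and then -1.0 kcal/mol: a move of 0.1 kcal/mol. For the 522 pairs counted in this class, which 364 reactions make up, barriers move by 5.1 kcal/mol in the median, gaps by 0.4 kcal/mol, each taken without its sign; in eight of ten pairs the gap moves by 0.8 kcal/mol at most; 284 of the pairs have a gap that is called at B3LYP-D3(BJ)/def2-SVP: at ωB97M-V/def2-TZVP the order is kept in 243 of these, turned round in none and too close to call in 41; this pair is among those counted. For a further pair of this class, the estimate of the gap at ωB97M-V/def2-TZVP is the gap at B3LYP-D3(BJ)/def2-SVP, to within 0.8 kcal/mol in eight cases of ten; a single barrier is another matter: its median move, 5.1 kcal/mol, is at least twice the gap's, 0.4 kcal/mol; none of these numbers says how accurate either level is. With 0.1 kcal/mol, the move of this pair's gap lies within the 0.8 kcal/mol that eight of ten keep; and the order that is called at B3LYP-D3(BJ)/def2-SVP cannot be called at ωB97M-V/def2-TZVP.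

How often such an estimate holds was counted on some computed cases of the class; for further cases it may hold less often.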